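In `C/[CH:7]=[CH:1]\[CH:3]=[CH2:6].Fc1cccc([CH:9]=[O:8])c1>>C[C@H:7]1[CH:1]=[CH:3][CH2:6][C@H:9](c2cccc(F)c2)[O:8]1`, C7 carries a methyl group and C6 is the methylene end of the diene, while C9 is the aldehyde carbon, bonded to an aryl ring with fluorine meta to it. O8 is the aldehyde oxygen. Across the C7-C1 double bond the methyl group stands cis to C3. As drawn, from left to right, this step is a hetero-Diels-Alder reaction of a diene with a heterodienophile. C6-C9 forms, C7-O8 forms, C3-C1 rises to a double bond, C6-C3 drops to a single bond, C1-C7 drops to a single bond and C9-O8 drops to a single bond. The saddle point is endo, and the reacting atoms form a ring of six atoms.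

The forecaster reasoned that the fluorine would lower the acceptor orbital of the carbonyl a little. With no Lewis acid present, the step should still be thermally demanding. The forecaster argued that the methyl group would have to tuck inward for the diene to reach its reactive arrangement, at a conformational cost. The same methyl group was thought to raise the donor orbital of the diene and partly make up for that cost. The forecaster judged that the barrier would stand above that of a simple all-carbon ring closure. For the overall energy, the forecaster reasoned that trading two pi bonds for two sigma bonds should release energy, and that the lost conjugation between carbonyl and aryl ring should give some of it back. The forecaster concluded that the step would be clearly downhill but not dramatically so.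

Unless something else is named, barriers are counted from the separated molecules and given in electronic energy, in the gas phase, at ωB97M-V/def2-TZVP//B3LYP-D3(BJ)/def2-SVP. The calculation gives a barrier of 27.8 kcal/mol above the separated molecules, in electronic energy at ωB97M-V/def2-TZVP//B3LYP-D3(BJ)/def2-SVP in the gas phase. On the height of this climb, the blind forecast of 29.0 kcal/mol for the barrier in electronic energy above the separated molecules at ωB97M-V/def2-TZVP//B3LYP-D3(BJ)/def2-SVP in the gas phase lies 1.2 kcal/mol over the calculated value and counts as a hit. Turning to the level of theory, level after level on the same structures (the saddle point and the minima on both sides, from B3LYP-D3(BJ)/def2-SVP), the barrier in electronic energy above the separated molecules in the gas phase reads 22.4 kcal/mol at B3LYP-D3(BJ)/def2-SVP, 21.9 kcal/mol at B3LYP-D3(BJ)/6-31G(d), 28.0 kcal/mol at ωB97X-D/6-311+G(d,p), 29.5 kcal/mol at ωB97X-D/def2-TZVP and 27.8 kcal/mol at ωB97M-V/def2-TZVP. Measured against the level of the geometry, from B3LYP-D3(BJ)/def2-SVP to B3LYP-D3(BJ)/6-31G(d)//B3LYP-D3(BJ)/def2-SVP the barrier, counted from the separated molecules, moves by 0.5 kcal/mol: the two values count as about the same; both barriers are in electronic energy in the gas phase. A second comparison concerns the next level: from B3LYP-D3(BJ)/def2-SVP to ωB97X-D/6-311+G(d,p)//B3LYP-D3(BJ)/def2-SVP the barrier, counted from the separated molecules, rises by 5.6 kcal/mol; both barriers are in electronic energy in the gas phase. Taking the following level, from B3LYP-D3(BJ)/def2-SVP to ωB97X-D/def2-TZVP//B3LYP-D3(BJ)/def2-SVP the barrier, counted from the separated molecules, rises by 7.1 kcal/mol; both barriers are in electronic energy in the gas phase.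

The path ends with a reaction energy of -23.5 kcal/mol between the minima at the two ends of the path, in electronic energy at ωB97M-V/def2-TZVP//B3LYP-D3(BJ)/def2-SVP in the gas phase. Its ends also show a reaction energy of -19.4 kcal/mol between the minima at the two ends of the path, in electronic energy at B3LYP-D3(BJ)/def2-SVP in the gas phase. The free partners give a reaction energy of -26.3 kcal/mol between the separate, relaxed molecules of the two sides, in electronic energy at ωB97M-V/def2-TZVP//B3LYP-D3(BJ)/def2-SVP in the gas phase. The blind forecast of -15.0 kcal/mol for the reaction energy in electronic energy between the separate, relaxed molecules of the two sides at ωB97M-V/def2-TZVP//B3LYP-D3(BJ)/def2-SVP in the gas phase lies 11.3 kcal/mol over the calculated value.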